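`C[C:3](Cl)=[C:5]=O.C[C:7](Cl)=[C:2]=O`

Which bonds change among C3, C5, C7 and C2 in `C[C:3](Cl)=[C:5]=O.C[C:7](Cl)=[C:2]=O>>C[C@:3]1(Cl)[C:5](=O)[C@@:7](C)(Cl)[C:2]1=O`, and how far does the barrier of this step depend on the kind of calculation?

The step drawn here, read from left to right, is a [2+2] cycloaddition of two ketenes to a cyclobutane-1,3-dione.

Let us take the bonds one at a time. Two bonds have to be made: C3-C2 and C5-C7. No bond has to be broken outright. C3-C5 drops to a single bond, and C7-C2 drops to a single bond.

Now look at what each label stands for. The two reactants are the same molecule drawn twice: a ketene with a methyl group and a chlorine atom on its outer carbon and an oxygen on its central carbon. In the left-hand molecule, C3 is the outer carbon, and C5 is the central carbon, doubly bonded to C3 and to its oxygen. In the right-hand molecule, C7 is the outer carbon, and C2 is the central carbon, doubly bonded to C7 and to its oxygen.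

Each new bond joins the central carbon of one ketene to the outer carbon of the other. C3 of the left-hand molecule bonds to C2 of the right-hand one, and C5 of the left-hand molecule bonds to C7 of the right-hand one. Neither new bond links two central carbons or two outer carbons.

The product has a new four-membered ring of C3, C5, C7 and C2. C3 and C7 now each bear a methyl group, a chlorine atom and two ring carbons, while C5 and C2 are ring carbons that each keep a doubly bonded oxygen. The product as drawn has a defined configuration at C3 and at C7.

Geometries from B3LYP-D3(BJ)/def2-SVP; on them electronic energies in the gas phase, barriers from the separated molecules.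

Between B3LYP-D3(BJ)/def2-SVP and ωB97M-V/def2-TZVP this step's barrier moves by +5.3 kcal/mol: from 6.8 kcal/mol to 12.1 kcal/mol.

Of its class 99 steps are computed alike: for them that move has a median of +4.6 kcal/mol, and eight of ten lie between +3.6 kcal/mol and +5.9 kcal/mol: this step lies inside that span.

For a next step of this class computed alike: add the class's median to the barrier at B3LYP-D3(BJ)/def2-SVP and allow for 1.3 kcal/mol: so near the sum came to the barrier at ωB97M-V/def2-TZVP in eight of ten or more of these steps.

Tried on this step: 11.4 kcal/mol expected, 12.1 kcal/mol found at ωB97M-V/def2-TZVP: off by 0.7 kcal/mol, inside the allowance.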